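`C[C@@H:5]1[CH:3]=[C:9](c2ccccc2Cl)[CH2:4][N:2]=[N:7]1>>C/[CH:5]=[CH:3]\[C:9](c1ccccc1Cl)=[CH2:4].[N:2]#[N:7]`

`COC(OC)[C:9]1=[CH:3][C@@H:5](C)[N:7]=[N:2][CH2:4]1>>COC(OC)[C:9](/[CH:3]=[CH:5]\C)=[CH2:4].[N:7]#[N:2]`

As drawn, from left to right, either reaction is a retro-Diels-Alder loss of dinitrogen from a 3,6-dihydropyridazine to a diene.

The single change between the two structures is the group on C9. The 2-chlorophenyl member has a benzene ring there, with chlorine on the ring carbon next to the one attached to C9. The dimethoxymethyl member has one carbon there, bearing two methoxy groups and a hydrogen. Everything else I can read the same way for both. Each reactant is a six-membered ring, running N7, C5, C3, C9, C4, N2. It has two ring double bonds, N2-N7 and C3-C9, and a methyl group on C5, while C4 is a methylene.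

Now the bond changes, the same in both. Two bonds break: C5-N7 and C4-N2. Nothing new gets joined, since every pair bonded in the products was already bonded in the ring. C5-C3 rises to a double bond. C9-C4 also rises to a double bond. C3-C9 drops to a single bond. N2-N7 rises to a triple bond.

Note for later: C9 loses no neighbour, but it is bonded directly to C4, one of the two carbons whose bond to nitrogen breaks. C3 stands between C9 and C5.

Products: dinitrogen and an open-chain diene, with the methyl group on C5 at one end, the methylene C4 at the other, and the varied group on C9.

All barriers here are electronic energies from one level, B3LYP-D3(BJ)/def2-SVP; a barrier means, for both members, the height above the reactant at its lowest located minimum; one set of geometries, from the gas phase, serves both media; at 1.0 kcal/mol or less a gap counts as too close to call.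

The barriers in the gas phase are 15.2 kcal/mol for the 2-chlorophenyl member and 13.7 kcal/mol for the dimethoxymethyl member; between the two lies a gap of 1.5 kcal/mol, the dimethoxymethyl member being the lower.

In a conductor-like polarizable continuum model of acetonitrile, the 2-chlorophenyl member has a barrier of 16.9 kcal/mol and the dimethoxymethyl member one of 16.5 kcal/mol: the two lie 0.4 kcal/mol apart, too close to call.

The barriers move by +1.7 kcal/mol for the 2-chlorophenyl member and by +2.8 kcal/mol for the dimethoxymethyl member between the gas phase and the conductor-like model of acetonitrile; the dimethoxymethyl member's barrier less the 2-chlorophenyl member's makes a gap of -1.5 kcal/mol before the change and of -0.4 kcal/mol after, a move of 1.1 kcal/mol.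

Across 315 counted pairs of 253 reactions in this class, the same change of medium moves a barrier by 1.9 kcal/mol in the median and a pair's gap by 0.4 kcal/mol, sizes without sign; eight of ten gaps move by 0.8 kcal/mol or less; counted over the 144 pairs whose gap is called in the gas phase: the same order in the conductor-like model of acetonitrile in 124, the other order in 1, too close to call in 19; this pair is among those counted.

As for a further pair of this class, carry the gap over from the gas phase to the conductor-like model of acetonitrile unchanged and allow 0.8 kcal/mol, which covers eight cases of ten; the barriers themselves move at least twice as far: 1.9 kcal/mol in the median against 0.4 kcal/mol; how true the continuum model is lies outside these numbers.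

Worked on this pair: a move of 1.1 kcal/mol, beyond the 0.8 kcal/mol that eight of ten keep; the order of the two is called in the gas phase and too close to call in the conductor-like model of acetonitrile.

How often such an estimate holds was counted on some computed cases of the class; for further cases it may hold less often.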